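Look first at what sits around the reacting atoms in the reactant, `c1c(-c2nc3nc(cc(c3c([nH]2)=O)C)C)c(OC[CH:2]=[CH2:1])[c:6]c(c1)OC`, which gives the product `c12c(c([nH]c(-c3ccc(OC)[c:6]4[CH2:1][CH:2]COc43)n2)=O)c(C)cc(n1)C`. C6 is an aryl carbon bearing the unpaired electron, flanked by the ring carbon with the methoxy group and the ring carbon with the allyl ether oxygen. C1 is the terminal methylene of that allyl group, and C2 is its inner alkene carbon, joined to the methylene next to the oxygen. Which bonds change? C1-C6 forms and C1-C2 becomes single. In the product, the unpaired electron sits on C2.

In kind, the step is an attack of an aryl radical on an allyl group that closes a six-membered ring.

What would you expect from the structures alone? The forecaster reasoned that the aryl radical was very reactive, with its unpaired electron in an in-plane orbital of high s character. It reasoned that trading the weak alkene pi bond for a strong aryl-alkyl bond should be strongly exothermic, so the transition state should be early and the intrinsic barrier small. The forecaster expected the short tether to demand some bending. It expected frozen tether rotations to add an entropic penalty to the electronic barrier. The forecaster expected a long forming C1-C6 bond at that early transition state.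

So what does the transition state look like? The optimised structure has C1-C6 at 2.34 Å at the saddle point and a C1-C2 distance of 1.34 Å in the transition structure. Compare a C1-C2 distance of 1.32 Å at the path's start and a C1-C2 distance of 1.48 Å in the path's last minimum, with C1-C6 of length 1.51 Å in the path's last minimum beside them. On the forming bond, the blind guess of 2.30 Å for C1-C6 in the transition state lay 0.04 Å too short.

How large is the barrier? For the energies, the zero is the reactant-side minimum, with gas-phase free energy (298 K and 1 atm, Grimme's treatment of low modes). Energies and geometries rest on OrbMol v2, a neural network potential. This step has a barrier of 7.1 kcal/mol. The blind guess of 7.0 kcal/mol for the barrier came out 0.1 kcal/mol too low. And the product side? The calculation finds a reaction energy of -39.7 kcal/mol between the two end minima. The path was traced from a single starting conformer. The potential was trained to match ωB97M-V with def2-TZVPD.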